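The bonds to be made and broken are named by the labels of the reaction as drawn: `Clc1ccc([CH:3]=[N+:5]=[N-:8])cc1.C[C:6]#[C:9]Br>>C[C:6]1=[C:9](Br)[N:8]=[N:5][C@H:3]1c1ccc(Cl)cc1`. The step drawn here, read from left to right, is a 1,3-dipolar cycloaddition of a diazo compound to an alkyne. Two bonds form, C3-C6 and N8-C9, and no bond breaks outright. C3-N5 drops to a single bond, and the triple bond C6-C9 drops to a double bond. N5 and N8 are joined by a double bond on both sides of the arrow as drawn.

The diazo compound presents a chain of three atoms: C3, N5 and N8. C3 carries one hydrogen and a phenyl ring, and that ring has a chlorine on the carbon opposite the one attached to C3. C3 is drawn with a double bond to N5, which carries a formal positive charge. N8 stands at the end of the chain, carries a formal negative charge and has no other substituent. The alkyne has C6 and C9 as its two triple-bonded carbons. C6 carries a methyl group and C9 carries a bromine, and neither of these carbons bears hydrogen.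

The drawn pairing joins the two ends of the diazo chain to the two alkyne carbons in one specific way: C3 goes to the methyl-bearing C6, and N8 goes to the bromine-bearing C9. Every atom of both molecules stays in the product.

What is new in the product is a ring of five atoms, closed by the new bonds C3-C6 and N8-C9, with N5 and N8 adjacent. C3 now bears hydrogen, the chlorinated phenyl ring, N5 and C6, four different substituents, and is drawn with a single configuration. C6 and C9 keep the methyl group and the bromine across their double bond, and N5 and N8 carry no formal charge.

Both barriers count from the separated molecules, at B3LYP-D3(BJ)/def2-SVP, with geometries and harmonic frequencies of that level, as ideal gases at 298.15 K and 1 atm each; in this class two molecules meet at the saddle point. Added here are the changes in zero-point energy and thermal enthalpy and the entropy term, which is minus the temperature times the change in entropy. 14.1 kcal/mol in electronic energy, 26.3 kcal/mol in free energy: a correction of +12.2 kcal/mol. The entropy term alone comes to +11.7 kcal/mol: at the saddle point two molecules move as one unit, and free motion has turned into vibration. 227 reactions counted for the class: a median correction of +12.8 kcal/mol, four in five between +11.6 kcal/mol and +14.4 kcal/mol; here it lies inside that range. Adding 12.8 kcal/mol to the electronic barrier of each of these reactions gave the one in free energy to within 1.6 kcal/mol in at least four cases in five: the margin to keep. Here: 14.1 kcal/mol plus 12.8 kcal/mol makes 26.9 kcal/mol, against 26.3 kcal/mol computed: 0.6 kcal/mol apart, inside the margin.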